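Bonds to track in `O=[S:8]1(=O)[CH2:1][CH:2]=[CH:10][C:3](Oc2ccccc2)=[CH:5][CH2:4]1>>O=[S:8]=O.c1ccc(O/[C:3](=[CH:10]/[CH:2]=[CH2:1])[CH:5]=[CH2:4])cc1`: C1-S8 and C4-S8 break, and no new bond forms between atoms that start out unbonded. The step drawn here, read from left to right, is a cheletropic loss of sulfur dioxide from a 2,7-dihydrothiepine 1,1-dioxide to a hexa-1,3,5-triene whose middle double bond is cis along the chain.

Now the reactant itself, `O=[S:8]1(=O)[CH2:1][CH:2]=[CH:10][C:3](Oc2ccccc2)=[CH:5][CH2:4]1`. Walking the ring from sulfur gives S8, C1, C2, C10, C3, C5, C4 and back to S8: seven ring atoms, six of them carbon. S8 carries two oxygens, each drawn with a double bond, and it keeps them both, leaving as `O=[S:8]=O`. C1 and C4 are the two methylene carbons of the ring, the atoms that hold S8. C1 is bonded to C2 and C4 to C5. The ring has two double bonds as drawn, C2-C10 and C3-C5, and a single bond, C10-C3, joins them.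

Note what sits where. C1 and C4 bear two hydrogens each and nothing else. C2, C10 and C5 bear one hydrogen each. C3 is the one ring carbon with a group other than hydrogen: a phenoxy group, attached through its oxygen. The two reacting carbons therefore differ as drawn. C5, next to C4, is bonded directly to the phenoxy-bearing C3, whereas C2, next to C1, is bonded to C10, which carries a hydrogen. Counted along the ring, C3 is two bonds from C4 and three bonds from C1.

Product side: the organic fragment is `[CH2:1]=[CH:2]/[CH:10]=[C:3](\[CH:5]=[CH2:4])Oc1ccccc1`, an open chain of six carbons running C1, C2, C10, C3, C5, C4. C1 and C4 are now its two terminal methylene carbons. C1-C2 rises to a double bond, C10-C3 rises to a double bond, and C5-C4 rises to a double bond. C2-C10 drops to a single bond, and C3-C5 drops to a single bond. The ring's two double bonds thus become three in the chain. The phenoxy group stays on C3, which now belongs to the middle double bond, C10-C3, and is joined by a single bond to C5. No hydrogen moves, and no bond of the phenyl ring changes as drawn.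

Energies are electronic, at B3LYP-D3(BJ)/def2-SVP in the gas phase, counted from the minimum at the reactant end of the path; how far a bond has come means the share made of its change in Wiberg bond order between the path's two ends. The barrier comes to 19.2 kcal/mol, the reaction energy to +12.1 kcal/mol. The saddle point has C1-S8 at 2.22 Å (bond order 0.36) and C4-S8 at 2.55 Å (bond order 0.18). There the two breaking bonds have come 65% of their way on the mean; in its class, 106 steps computed alike, the median is 64% and eight of ten lie between 59% and 67%: this step lies inside that span. Halved at the median of their reaction energies, +12.3 kcal/mol, these steps show a median of 63% at the saddle points of the less uphill half and of 65% in the other half: 2 points apart, the less uphill half the less far along, but step by step the tie is weak (a correlation of +0.47 between reaction energy and progress; under +0.50): in this class the two halves do not part clearly; this step is of the less uphill half. Its class beside two others computed alike, in the order of their median reaction energies; each gives that median and the median of how far the bonds have come at the saddle points: 101 steps of the kind a gas-phase shift of a hydrogen from oxygen to silicon within the Lewis adduct of a silylene with a single water or alcohol molecule, the second half of the insertion into the O-H bond: -55.2 kcal/mol, 60%; 181 steps of the kind a Diels-Alder reaction of a 2-pyrone with an alkene: -14.4 kcal/mol, 40%; this step's own class, 106 steps: +12.3 kcal/mol, 64%. On a next step of this step's class allow for 5 points to either side of the class's median: eight of ten or more of its steps lie within that. On the same geometries the more reliable ωB97M-V/def2-TZVP gives this step a barrier of 36.2 kcal/mol and a reaction energy of +24.1 kcal/mol. At ωB97M-V/def2-TZVP the median reaction energy for this step's class would be about +22 kcal/mol in place of +12.3 kcal/mol. At ωB97M-V/def2-TZVP the median reaction energy for the Diels-Alder reaction of a 2-pyrone with an alkene would be about -21 kcal/mol in place of -14.4 kcal/mol.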